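`COC(=O)[C:9](C)=[N+:5]=[N-:6].C[C:3](C)=[S:2]`

In the diazo compound C9 carries a methyl group and a methyl ester group, and it is bound to N5, which is bound in turn to the terminal atom N6. N5 bears a formal positive charge and N6 a formal negative charge. In the thiocarbonyl compound C3 carries two methyl groups and is doubly bound to S2, and S2 carries no further group. The reaction as drawn is `COC(=O)[C:9](C)=[N+:5]=[N-:6].C[C:3](C)=[S:2]>>COC(=O)[C@@:9]1(C)[N:5]=[N:6][C:3](C)(C)[S:2]1`. The step drawn here, read from left to right, is a 1,3-dipolar cycloaddition of a diazo compound to a thiocarbonyl group.

Read across the arrow, the drawing joins the ends of the two molecules. Two bonds form: C9-S2 closes one side of a new ring and N6-C3 closes the other. C9-N5 drops to a single bond, and S2-C3 drops to a single bond. The drawn product holds a ring of five atoms and no formal charges. In it C9 carries the ester group, the methyl group, N5 and S2, and C3 carries its two methyl groups, N6 and S2.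

Unless something else is named, an energy here is an electronic energy at B3LYP-D3(BJ)/def2-SVP in the gas phase, and a barrier is counted from the complex of the two partners. By bond order is meant the Wiberg bond order in the IAO basis. C9, S2, N6 and C3 are the atoms to look at along the path. How far apart do C9 and S2, and N6 and C3, stand near the start of the stretch? At 1% of the stretch of the path in which the bonds change the electronic energy at B3LYP-D3(BJ)/def2-SVP in the gas phase is 3.9 kcal/mol above the complex of the two partners, with C9-S2 at 2.85 Å (bond order 0.05), N6-C3 at 2.65 Å (0.06).

Where on this path does the transition state lie? The transition state comes at 45% of the stretch of the path in which the bonds change. The reacting atoms there form a ring of five atoms, and the ester group on C9 is s-trans, with the carbonyl oxygen on the side of its bond to C9 away from C9-N5.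

How high does the energy stand at that point? The calculation gives a barrier in electronic energy above the complex of the two partners at B3LYP-D3(BJ)/def2-SVP in the gas phase that comes to 10.9 kcal/mol. Beside it stands a barrier in electronic energy above the complex of the two partners at ωB97M-V/def2-TZVP//B3LYP-D3(BJ)/def2-SVP in the gas phase that comes to 12.4 kcal/mol.

How much of the change in the two forming bonds is made at the transition state? The two forming bonds have made 34% of their change in bond order at the transition state, on average: by that measure (under 40% early, over 60% late) it is early; where it lies on the way, in per cent of the stretch, is another measure. The path has a single stage.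

Where do C9-S2 and N6-C3 stand near the close of the stretch? At 97% of the stretch of the path in which the bonds change the electronic energy at B3LYP-D3(BJ)/def2-SVP in the gas phase is 12.1 kcal/mol below the complex of the two partners, with C9-S2 at 2.00 Å (bond order 0.85), N6-C3 at 1.53 Å (0.93). The point at 97% of that stretch is not the path's end: its energy stands 4.5 kcal/mol above the minimum at the product end of the path. The calculation assigns the step a -16.6 kcal/mol reaction energy in electronic energy between the minima at the two ends of the path at B3LYP-D3(BJ)/def2-SVP in the gas phase. This step's reaction energy is better taken from ωB97M-V/def2-TZVP, which on the same geometries gives -25.0 kcal/mol.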